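`COC(=O)[C:4]1=[C:6](C)[CH2:7][S@@:5](=O)[O:2][CH2:1]1>>COC(=O)[C:4]([C:6](C)=[CH2:7])=[CH2:1].O=[S:5]=[O:2]`

`C[C:6]1=[C:4](c2ccccc2F)[CH2:1][O:2][S@:5](=O)[CH2:7]1>>C[C:6]([C:4](c1ccccc1F)=[CH2:1])=[CH2:7].O=[S:5]=[O:2]`

One class holds both reactions shown: taken from left to right as drawn, either one is a retro-hetero-Diels-Alder loss of sulfur dioxide from a sultine to a diene.

Both the methoxycarbonyl member and the 2-fluorophenyl member start from the same six-membered ring, read round as C1, O2, S5, C7, C6, C4. S5 is bonded to O2 and C7 and carries one further oxygen outside the ring. C1 and C7 are methylene carbons. C6 carries a methyl group and is joined to C4 by the one carbon-carbon double bond of the ring. On the right-hand side of each reaction stand two separate molecules: sulfur dioxide, made up of S5, O2 and the outside oxygen, and an open-chain diene with the carbon sequence C1, C4, C6, C7. Two ring bonds are gone: C7-S5 and C1-O2 break. C4-C1 and C7-C6 each rise to a double bond, C6-C4 drops to a single bond, and O2-S5 rises to a double bond. The one group that is changed stands on C4, an atom whose bonds change. The methoxycarbonyl member has a methoxycarbonyl group there, and the 2-fluorophenyl member has a 2-fluorophenyl group, attached through a ring carbon. On the left-hand side, C4 is a ring atom next to C1, which holds O2. On the right-hand side, C4 is an inner carbon of the diene, and the group stays on it.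

Reaction energies are ranked with their signs, the more negative being the lower, and not ranked at 1.0 kcal/mol or less apart; at neither level is a structure relaxed again: reactants and products stand as optimised at B3LYP-D3(BJ)/def2-SVP; right-hand side less left-hand side, taken between the separate, relaxed molecules of the two sides: that is either member's reaction energy; the reaction energies compared are electronic ones, for the gas phase.

The methoxycarbonyl member's reaction energy at M06-2X/def2-TZVP amounts to 11.5 kcal/mol, the 2-fluorophenyl member's to 13.3 kcal/mol; the difference comes to 1.8 kcal/mol, and the lower value belongs to the methoxycarbonyl member.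

The reaction energies at ωB97M-V/def2-TZVP are 9.9 kcal/mol (the methoxycarbonyl member) and 11.0 kcal/mol (the 2-fluorophenyl member): a difference of 1.1 kcal/mol, and the methoxycarbonyl member lies lower.

Subtracting the methoxycarbonyl member's reaction energy from the 2-fluorophenyl member's gives the energy of a formal exchange: the 2-fluorophenyl member's reaction forwards, the methoxycarbonyl member's backwards.

From M06-2X/def2-TZVP to ωB97M-V/def2-TZVP, -1.6 kcal/mol is the shift of the methoxycarbonyl member's reaction energy and -2.3 kcal/mol that of the 2-fluorophenyl member's; that takes the difference from +1.8 kcal/mol to +1.1 kcal/mol: a change of 0.7 kcal/mol.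

From 266 reactions of this class 306 pairs were formed and counted: by size, reaction energies shift by 1.9 kcal/mol in the median and differences change by 0.2 kcal/mol; eight in ten differences change by no more than 0.7 kcal/mol; of 133 pairs with a lower member at M06-2X/def2-TZVP, that member is still the lower at ωB97M-V/def2-TZVP in 118, the other one in none, and the call is too close in 15; this pair was itself counted for the class.

In the case of one more pair from this class, carry the difference at M06-2X/def2-TZVP over unchanged; eight times out of ten the difference at ωB97M-V/def2-TZVP lies within 0.7 kcal/mol of that; in 118 of the 133 ranked pairs the lower member stays the same; one reaction energy alone shifts by 1.9 kcal/mol in the median, at least double the 0.2 kcal/mol of a difference; the accuracy of either level is not what these counts test.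

In this pair the difference changes by 0.7 kcal/mol, within the rule's 0.7 kcal/mol; the methoxycarbonyl member stays the lower member, at M06-2X/def2-TZVP and at ωB97M-V/def2-TZVP.

How often such an estimate holds was counted on some computed cases of the class; for further cases it may hold less often.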